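The problem: for the step `C[C:2](=[C:5]=O)[C:1](C)(C)[CH3:3]>>C[C:2]([C:5](=O)[CH3:3])=[C:1](C)C`, how high is the barrier, and how long are the breaking bond C3-C1 and the forming bond C3-C5 at the transition state? The convention of the answer: energies are given in electronic energy at B3LYP-D3/TZVP in the gas phase, unless something else is named, and a barrier is counted from the reactant as the data set optimised it on its own. Bond orders and charges are ours, at B3LYP-D3(BJ)/def2-SVP on the geometries of the RGD1 data set; the energies are that set's own, at B3LYP-D3/TZVP; the set assigned the saddle point to this reaction with a trained classifier, and it reports no path followed from it at a DFT level. The data set lists this step in the opposite direction: the side told here as the reactant is the one that it lists as the product, and the barrier told here is counted from the data set's own energies of the saddle point and of that side.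

Which bonds change? In the reactant `C[C:2](=[C:5]=O)[C:1](C)(C)[CH3:3]` the methyl carbon C3 is bonded to the quaternary carbon C1. C1 is bonded to C2, and C2 is doubly bonded to C5, which in turn is doubly bonded to oxygen. In the product `[CH3:3][C:5](=O)[C:2](C)=[C:1](C)C` the same methyl carbon is bonded to C5, which is now the carbon of a methyl ketone. So C3-C1 breaks and C3-C5 forms. Between the same two drawings C5-C2 drops to a single bond and C2-C1 rises to a double bond.

What kind of transition state is this? The methyl group changes its place from one terminus of the three-carbon unit made of C1, C2 and C5 to the other. The reacting atoms C3, C1, C2 and C5 therefore form a ring of four atoms at the saddle point, with C3 partly bound to two carbons at once.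

How high should the barrier be, judged from the structures alone? The forecaster reasoned that a methyl group is a poor migrating group because it has no lone pair and no pi system to support bonding to two centres. It thought that the carbon bearing oxygen would accept the incoming methyl readily, and that the developing conjugation of the product would pay off at the saddle point. The forecaster concluded that the barrier should lie below that of an alkyl shift in a plain alkene.

The calculation gives a 73.3 kcal/mol barrier in electronic energy at B3LYP-D3/TZVP in the gas phase (above the reactant as the data set optimised it on its own). On the height of the barrier: the blind forecast of 38.0 kcal/mol for the barrier in electronic energy at B3LYP-D3/TZVP in the gas phase (above the reactant as the data set optimised it on its own) was 35.3 kcal/mol too low.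

What does the other direction cost? The two sides differ by a reaction energy of -5.0 kcal/mol in electronic energy at B3LYP-D3/TZVP in the gas phase (between the molecules of the two sides, each as the data set optimised it on its own). For the way back the calculation gives a 78.3 kcal/mol reverse barrier in electronic energy at B3LYP-D3/TZVP in the gas phase (above the product as the data set optimised it on its own).

How long are the two partial bonds to the migrating methyl? The forecaster expected both to be stretched. It reasoned that the breaking bond should be the shorter of the two because an energy-releasing step should have an early saddle point. It argued also that the carbon bearing oxygen would change its hybridisation the most.

In the calculated geometry, C3-C1 at the transition state, 2.24 Å, is longer than C3-C5, 2.00 Å. On the breaking bond: the blind forecast of 2.05 Å for C3-C1 at the transition state was 0.19 Å too short. On the forming bond: the forecast of 2.20 Å for C3-C5 was 0.20 Å too long.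

How much bonding does C3 keep in this four-membered arrangement? A word on the measures: the charges are IAO charges and the bond orders are of Wiberg's kind, in the IAO basis, at B3LYP-D3(BJ)/def2-SVP on the data set's geometries. The calculation gives a bond order of 0.37 for C3-C1 at the transition state and a bond order of 0.47 for C3-C5. The two bonds of the carbon frame show a bond order of 1.45 for C5-C2 and a bond order of 1.20 for C2-C1. On the position of the saddle point between the two sides: this is a central transition state.

The answer: a barrier of 73.3 kcal/mol in electronic energy at B3LYP-D3/TZVP in the gas phase (above the reactant as the data set optimised it on its own); C3-C1 at 2.24 Å and C3-C5 at 2.00 Å at the transition state.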